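In `C=[C:7]1C[C@@:2]1(O)/[CH:5]=[NH+:1]\[CH-:6]C>>C=[C:7]1C[C:2](O)=[CH:5][NH:1][CH:6]1C`, the bond to be made is C6-C7 and the bond to be broken is C2-C7. The steps of one class all share one pattern of changing bonds between the same elements; in this step a carbon-carbon bond forms, a carbon-carbon bond breaks, a carbon-carbon single bond becomes a double bond and a carbon-nitrogen double bond becomes a single bond; the members are steps that start from one molecule, taken from a public data set and computed anew. The sorting looks at the changing bonds and at which of them share an atom, at nothing beyond in the molecule; the members hold up to 9 non-hydrogen atoms. The reactant is built on a three-membered carbocycle, whose ring atoms are C2, C7 and one methylene carbon. C7 carries an exocyclic methylene group through a double bond. C2 bears a hydroxyl group and an open chain that starts at C5. In this chain C5 holds one hydrogen and a double bond to N1, and N1 bears one hydrogen and the formal positive charge. C6, attached to N1, bears one hydrogen, a methyl group and the formal negative charge. The two formal charges stand on neighbouring atoms, and the molecule is neutral overall. In the step, C6-C7 forms and C2-C7 breaks, which opens the three-membered ring, while C2-C5 rises to a double bond. The product is a six-membered ring of C2, C5, N1, C6, C7 and the methylene carbon, and it carries no formal charges. C2 now bears its hydroxyl group on a ring double bond to C5, and N1 is a neutral ring nitrogen with single bonds to both of its ring neighbours. Measured from the minimum at the reactant end of the path, the two barriers share one level, B3LYP-D3(BJ)/def2-SVP in the gas phase, which also gave geometries and harmonic frequencies; in this class one molecule passes through the saddle point. The zero-point energy is the vibrational energy left at absolute zero; the saddle point's share less the starting point's is added to the electronic barrier. This step's barrier: 17.0 kcal/mol in electronic energy, 16.0 kcal/mol with zero-point energy; the correction is -1.0 kcal/mol. 35 of this class's steps give a median correction of -2.0 kcal/mol; their middle four fifths span -2.3 kcal/mol to -0.6 kcal/mol; the step told here lies inside that range. For a further step of the class: its electronic barrier less 2.0 kcal/mol, margin 1.4 kcal/mol: enough in at least four of five counted steps. Applied here the rule yields 15.0 kcal/mol, the calculation 16.0 kcal/mol; that leaves 1.0 kcal/mol, which is inside the margin.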